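In `Cl[c:7]1[cH:3][cH:5][cH:4]o1` a chlorine sits on C7, next to the ring oxygen, and C4, on the other side of that oxygen, carries a hydrogen. In `[CH2:9]=[C:1](C)C=O`, C1 carries a methyl group and an aldehyde group, and C9 is the methylene end of the double bond. The two partners react as drawn here: `Cl[c:7]1o[cH:4][cH:5][cH:3]1.C[C:1](C=O)=[CH2:9]>>C[C@:1]1(C=O)[C@@H:4]2O[C@@:7](Cl)([CH:3]=[CH:5]2)[CH2:9]1`. As drawn, from left to right, this step is a Diels-Alder reaction. Two bonds form, C7-C9 and C4-C1. C3-C5 rises to a double bond, and C7-C3, C5-C4 and C9-C1 each drop to a single bond. The transition state is endo, with the aldehyde group s-cis to the C9-C1 double bond, and its reacting atoms form a ring of six atoms.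

Anyone planning this reaction asks for one number, and a calculation can hand over several for a single saddle point. How high is the barrier? How far does it move with the kind of energy? And where does the count begin?

Energies are given in electronic energy at ωB97M-V/def2-TZVP//B3LYP-D3(BJ)/def2-SVP in the gas phase, unless something else is named, and a barrier is counted from the separated molecules. For the climb to this transition state the calculation gives a barrier in electronic energy above the separated molecules at ωB97M-V/def2-TZVP//B3LYP-D3(BJ)/def2-SVP in the gas phase that comes to 20.8 kcal/mol.

Zero-point energy is the vibrational energy that every molecule keeps even in its lowest state. With that term included, the step shows a barrier in electronic energy with zero-point energy above the separated molecules at ωB97M-V/def2-TZVP//B3LYP-D3(BJ)/def2-SVP in the gas phase that comes to 22.0 kcal/mol. The next kind of energy is enthalpy. Here the step shows a barrier in enthalpy above the separated molecules at ωB97M-V/def2-TZVP//B3LYP-D3(BJ)/def2-SVP in the gas phase that comes to 21.3 kcal/mol. Free energy comes after that. The saddle point now stands at a barrier in free energy (harmonic, 1 atm) above the separated molecules at ωB97M-V/def2-TZVP//B3LYP-D3(BJ)/def2-SVP in the gas phase that comes to 35.4 kcal/mol. The treatment of the low modes is the next thing to change. That treatment brings a barrier in free energy (low modes after Grimme, 1 atm) above the separated molecules at ωB97M-V/def2-TZVP//B3LYP-D3(BJ)/def2-SVP in the gas phase that comes to 35.7 kcal/mol. The standard state is the final setting to change. The step then shows a barrier in free energy (harmonic, 1 M) above the separated molecules at ωB97M-V/def2-TZVP//B3LYP-D3(BJ)/def2-SVP in the gas phase that comes to 33.5 kcal/mol and a barrier in free energy (low modes after Grimme, 1 M) above the separated molecules at ωB97M-V/def2-TZVP//B3LYP-D3(BJ)/def2-SVP in the gas phase that comes to 33.8 kcal/mol.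

Now move the starting point of the count. The saddle point then shows a barrier in electronic energy above the complex of the two partners at ωB97M-V/def2-TZVP//B3LYP-D3(BJ)/def2-SVP in the gas phase that comes to 22.3 kcal/mol. The low-mode free energy can start from there too. For that count the step has a barrier in free energy (low modes after Grimme, 1 atm) above the complex of the two partners at ωB97M-V/def2-TZVP//B3LYP-D3(BJ)/def2-SVP in the gas phase that comes to 25.1 kcal/mol. How far apart do the two starting points lie? Counted from the complex of the two partners the barrier in electronic energy at B3LYP-D3(BJ)/def2-SVP in the gas phase is 3.4 kcal/mol higher than counted from the separated molecules. The depth of the complex is no sharp number here: in a double-zeta basis close partners borrow each other's basis functions, and that lowers both the complex and the transition state by a few kcal/mol against the separated molecules.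

Where does the step lead? It ends in the bridged product `C[C@@]1(C=O)C[C@]2(Cl)C=C[C@H]1O2`, with a -11.7 kcal/mol reaction energy in electronic energy between the minima at the two ends of the path at ωB97M-V/def2-TZVP//B3LYP-D3(BJ)/def2-SVP in the gas phase. Beside that figure stands a -4.5 kcal/mol reaction energy in electronic energy between the minima at the two ends of the path at B3LYP-D3(BJ)/def2-SVP in the gas phase.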